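`C=CC[N+:8](=[CH2:6])[O-:9].C1CC1[CH:7]=[CH2:5]`

Two bonds have to be made, C6-C7 and O9-C5, and nothing drawn has to be broken outright. That much can be read from `C=CC[N+:8](=[CH2:6])[O-:9].C1CC1[CH:7]=[CH2:5]>>C=CC[N:8]1[CH2:6][C@H:7](C2CC2)[CH2:5][O:9]1`. The first partner, `C=CC[N+:8](=[CH2:6])[O-:9]`, carries a methylene carbon C6 doubly bonded to a positively charged N8, which in turn holds a negatively charged O9. The second partner, `C1CC1[CH:7]=[CH2:5]`, is a vinyl group on a cyclopropane ring, with C7 bearing the ring and C5 as the free methylene end. In the product `C=CC[N:8]1[CH2:6][C@H:7](C2CC2)[CH2:5][O:9]1` the atoms C6, C7, C5, O9 and N8 are linked in a ring, and both formal charges are gone. C6-N8 drops to a single bond. C7-C5 drops to a single bond as well. The allyl group on N8 and the cyclopropyl group on C7 are drawn the same on both sides of the arrow.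

What has to be known beyond that? The drawing says which atoms end up joined; it is silent on how the joining proceeds. Does the path run through an intermediate? Where on it does the transition state lie? How far has each new bond come there? How high is the climb? Each of these needs a number or a computed fact.

Start with the shape. At the transition state the reacting atoms form a ring of five atoms, in the endo arrangement, and the path runs in one stage.

Before any bond can be judged a measure is needed: the bond orders are of Wiberg's kind, in the IAO basis and the charges are IAO charges. An energy scale is needed too: what follows is electronic energy at B3LYP-D3(BJ)/def2-SVP in the gas phase wherever nothing else is named, with each barrier counted from the complex of the two partners.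

Now the location of the top. In the calculation, the transition state comes at 51% of the stretch of the path in which the bonds change. What do the two contacts C6-C7 and O9-C5 look like in that region, and what has been paid in energy? The thing to look at is the pair of distances across the gap between the partners, each with its bond order: 50% into the stretch of the path in which the bonds change, the electronic energy at B3LYP-D3(BJ)/def2-SVP in the gas phase stands at 14.9 kcal/mol above the complex of the two partners; C6-C7 is 2.16 Å long (bond order 0.39), O9-C5 is 2.13 Å long (0.35).

Which of the two new bonds has come further at the top? On this the computed bond orders speak: at the transition state, C6-C7 and O9-C5 are about equally far along. And how is the position of the top to be described? By the same measure, judged by how far the bond changes have come, the transition state is central.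

A sceptic also asks where each bond passes its own midpoint. For the carbon-carbon contact, C6-C7 reaches half of its change at 56% of the stretch of the path in which the bonds change. For the oxygen-carbon contact, O9-C5 reaches half of its change at 60% of that stretch.

Then the height itself. The path's own level yields a barrier in electronic energy above the complex of the two partners at B3LYP-D3(BJ)/def2-SVP in the gas phase that comes to 14.9 kcal/mol. How does the figure stand when the energy is evaluated again on the same geometry with a second method? That evaluation yields a barrier in electronic energy above the complex of the two partners at ωB97M-V/def2-TZVP//B3LYP-D3(BJ)/def2-SVP in the gas phase that comes to 18.3 kcal/mol.

What remains is the product end. The things to check there are whether the two distances have reached the range of ordinary single bonds, what bond orders go with them, and where the energy stands relative to the starting complex: 99% into the stretch of the path in which the bonds change, the electronic energy at B3LYP-D3(BJ)/def2-SVP in the gas phase stands at 16.2 kcal/mol below the complex of the two partners; C6-C7 is 1.60 Å long (bond order 0.94), O9-C5 is 1.57 Å long (0.88).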